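Start with the drawing. The azide `COC(=O)[N:2]=[N+:4]=[N-:1]` carries a carbonyl with a methoxy group on N2, while N1 is the bare terminal nitrogen and N4 the central one. As drawn, N4 has the formal plus charge and N1 the formal minus charge. Two alkenes meet this azide. In the allyl member the partner is `C=CC[CH:7]=[CH2:5]`, and in the methyl member it is `C[CH:7]=[CH2:5]`. In both, C5 is a bare methylene end and C7 is the alkene carbon that bears the group. For the allyl member the reaction is drawn as `COC(=O)[N:2]=[N+:4]=[N-:1].C=CC[CH:7]=[CH2:5]>>C=CC[C@@H:7]1[N:1]=[N:4][N:2](C(=O)OC)[CH2:5]1`. N2-C5 forms at the methylene end and N1-C7 forms at the substituted carbon, so a ring of five atoms closes. C5-C7 drops to a single bond, and so does N2-N4. The methyl member is drawn with the same bond changes.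

The change therefore sits right on an atom that gains a bond: C7 carries a methyl group in one member and an allyl group in the other. The allyl group puts a saturated carbon on C7 and a second double bond beyond it, and that second double bond stays untouched in the product.

From the structures alone one would expect the reacting double bond to look much the same in both members. The forecaster reasoned that the saturated carbon would keep the far double bond from acting on the reacting alkene through the pi system. It thought that the extra size of the allyl group should cost little because the group could rotate away. The forecaster concluded that the two barriers would be about the same.

The setting, unless another is named: electronic energy, ωB97M-V/def2-TZVP//B3LYP-D3(BJ)/def2-SVP, the gas phase, with a barrier measured from the separated molecules. On the two barriers, the blind forecast that the two barriers would come out about the same does not hold: the barrier in electronic energy above the separated molecules at ωB97M-V/def2-TZVP//B3LYP-D3(BJ)/def2-SVP in the gas phase for the methyl member, 21.1 kcal/mol, is higher than that for the allyl member, 19.9 kcal/mol. The blind forecast of 0.4 kcal/mol for the gap between the two barriers in electronic energy above the separated molecules at ωB97M-V/def2-TZVP//B3LYP-D3(BJ)/def2-SVP in the gas phase came out 0.8 kcal/mol too small. Going from methyl to allyl on C7, the barrier in electronic energy above the separated molecules at ωB97M-V/def2-TZVP//B3LYP-D3(BJ)/def2-SVP in the gas phase of the allyl member lies 1.2 kcal/mol below that of the methyl member.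

Now the transition state of each member, where the ring of five atoms is taking shape. The change sits on C7. The bond to ask about now is N1-C7, the new bond at that carbon. Then comes N2-C5, at the methylene end. A chemist wants to know how far each has come in each member, and how evenly the pair forms. The bond orders are of Wiberg's kind, in the IAO basis, at B3LYP-D3(BJ)/def2-SVP. Side by side, the two members are about the same in the mean share of their change in bond order that the two forming bonds have made, the share of its change in bond order that N2-C5 has made, the share of its change in bond order that N1-C7 has made and the synchronicity, all at the transition state. As for the place along the path, the transition state is early in both members.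

Where does the step end, once the ring is closed? The reaction energy in electronic energy between the separate, relaxed molecules of the two sides at ωB97M-V/def2-TZVP//B3LYP-D3(BJ)/def2-SVP in the gas phase for the methyl member, -32.2 kcal/mol, and that for the allyl member, -33.0 kcal/mol, are about the same. The same two transition states can also be read at the level that gave the geometries. The barrier in electronic energy above the separated molecules at B3LYP-D3(BJ)/def2-SVP in the gas phase for the methyl member, 13.9 kcal/mol, is higher than that for the allyl member, 12.4 kcal/mol.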